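What does a group on the methylene beside the alkyne do to the height of the climb when a diazo ester closes a ring onto that alkyne?

I start with one drawn case, the 1,3-dioxolan-2-yl member: `COC(=O)[C:7](C)=[N+:5]=[N-:4].C1COC(C[C:8]#[CH:3])O1>>COC(=O)[C@@:7]1(C)[N:5]=[N:4][CH:3]=[C:8]1CC1OCCO1`. I read the diazo ester atom by atom. In `COC(=O)[C:7](C)=[N+:5]=[N-:4]`, C7 carries a methyl and the ester group. C7 is double-bonded to N5, and N5 is double-bonded to the end nitrogen, N4. N5 bears the plus charge and N4 the minus charge. Now the alkyne. In `C1COC(C[C:8]#[CH:3])O1`, the triple bond joins C3, the terminal carbon with its hydrogen, to C8, the carbon that carries the methylene.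

I mark the changes. Two bonds form: C7-C8 and N4-C3. The reacting atoms make a ring of five atoms: C7, N5, N4, C3 and C8. In the product, C7-N5 drops to a single bond. C8-C3 drops to a double bond. I commit to this frame for all four members.

What differs? The diazo ester stays the same throughout. The alkyne changes, and the other three are `[CH:3]#[C:8]Cc1ccoc1`, `[CH:3]#[C:8]Cc1cccnc1` and `[CH:3]#[C:8]CCOC(C)=O`. Each has the terminal triple bond and the methylene. The varied group hangs on that methylene, and its link atom stands two bonds from C8. That puts the change outside the reacting atoms in every member.

Next I sort the groups as drawn. Three of them are rings joined through a ring carbon. The 1,3-dioxolan-2-yl group is a ring of five atoms with two oxygens, and its link carbon stands between those oxygens. The 3-furyl group is also a ring of five atoms, with one oxygen. The 3-pyridyl group is a ring of six atoms, with one nitrogen. The acetoxymethyl group is the open chain: a second methylene, then an oxygen, then an acetyl carbonyl. Three groups carry oxygen and one carries nitrogen.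

Does any of this reach the climb? I need the terms for energies now. To be clear, unless something else is named, barriers are counted from the separated molecules and given in electronic energy, in the gas phase, at ωB97M-V/def2-TZVP//B3LYP-D3(BJ)/def2-SVP.

I take the two rings of five atoms. In the calculation, the barrier in electronic energy above the separated molecules at ωB97M-V/def2-TZVP//B3LYP-D3(BJ)/def2-SVP in the gas phase for the 1,3-dioxolan-2-yl member, 16.4 kcal/mol, and that for the 3-furyl member, 17.0 kcal/mol, are about the same. Now I put the ring of six atoms beside the open chain. Here, the barrier in electronic energy above the separated molecules at ωB97M-V/def2-TZVP//B3LYP-D3(BJ)/def2-SVP in the gas phase for the acetoxymethyl member, 17.5 kcal/mol, is higher than that for the 3-pyridyl member, 16.4 kcal/mol. For the whole set I note a range of 1.1 kcal/mol between the lowest and the highest value of the barrier in electronic energy above the separated molecules at ωB97M-V/def2-TZVP//B3LYP-D3(BJ)/def2-SVP in the gas phase in the series.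

What else changes from member to member? I try one quantity at a time, beginning with the energy of the whole ring closure. I start with a reaction energy of -50.6 kcal/mol in electronic energy between the separate, relaxed molecules of the two sides at ωB97M-V/def2-TZVP//B3LYP-D3(BJ)/def2-SVP in the gas phase for the 1,3-dioxolan-2-yl member. Next stands a reaction energy of -52.1 kcal/mol in electronic energy between the separate, relaxed molecules of the two sides at ωB97M-V/def2-TZVP//B3LYP-D3(BJ)/def2-SVP in the gas phase for the 3-furyl member. Then comes a reaction energy of -52.1 kcal/mol in electronic energy between the separate, relaxed molecules of the two sides at ωB97M-V/def2-TZVP//B3LYP-D3(BJ)/def2-SVP in the gas phase for the 3-pyridyl member. The open chain brings a reaction energy of -51.5 kcal/mol in electronic energy between the separate, relaxed molecules of the two sides at ωB97M-V/def2-TZVP//B3LYP-D3(BJ)/def2-SVP in the gas phase for the acetoxymethyl member.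

Now I move to the saddle point itself, and I fix my terms again: by bond order is meant the Wiberg bond order in the IAO basis, by charge the IAO charge, at B3LYP-D3(BJ)/def2-SVP. Where on the path does it stand? The calculation is plain: the transition state is early in all four members.

Which of the two new bonds has come further, and does the answer change with the group? I go member by member. The optimised structure of the 1,3-dioxolan-2-yl member has lengths of 2.29 Å for C7-C8 and 2.17 Å for N4-C3 at the transition state of the 1,3-dioxolan-2-yl member. At the transition state of the 1,3-dioxolan-2-yl member, N4-C3 and C7-C8 are about equally far along. For the 3-furyl member I read lengths of 2.32 Å for C7-C8 and 2.15 Å for N4-C3 at the transition state of the 3-furyl member, and N4-C3 and C7-C8 are about equally far along at the transition state of the 3-furyl member. The 3-pyridyl member has lengths of 2.30 Å for C7-C8 and 2.17 Å for N4-C3 at the transition state of the 3-pyridyl member. At the transition state of the 3-pyridyl member, C7-C8 and N4-C3 are about equally far along. The open chain has lengths of 2.31 Å for C7-C8 and 2.16 Å for N4-C3 at the transition state of the acetoxymethyl member, and N4-C3 and C7-C8 are about equally far along at the transition state of the acetoxymethyl member.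

One quantity remains on my list, the charge at the carbon that carries the ester group. What does C7 bear in each member? I read -0.02 e on C7 at the transition state of the 1,3-dioxolan-2-yl member and -0.02 e on C7 at the transition state of the 3-furyl member. The other two have -0.03 e on C7 at the transition state of the 3-pyridyl member and -0.02 e on C7 at the transition state of the acetoxymethyl member.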